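What barrier does the step `C[S:9]c1ccccc1Cl.C1CC1[C:5](=[O:6])[O:1][OH:7]>>C[S@:9](c1ccccc1Cl)=[O:7].C1CC1[C:5]([OH:6])=[O:1]` have at each of six levels of theory, when the structures stay as one level gave them?

S9-O7 and H7-O6 have to form, and O7-H7 and O7-O1 have to break. The sulfur atom S9 carries a methyl group and a benzene ring with a chlorine atom on the carbon next to the one bonded to S9. The other reactant has a three-membered carbon ring on C5, and C5 bears O6 as well as the chain O1, O7, H7. O7 leaves O1 and ends on S9, while H7 leaves O7 and ends on O6. O1-C5 rises to a double bond, and C5-O6 drops to a single bond, which leaves a carboxylic acid beside the oxidised sulfur. The step drawn here, read from left to right, is an oxidation of a sulfide or thiophene at sulfur by a peracid.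

The saddle point and the minima on both sides were optimised at B3LYP-D3(BJ)/def2-SVP, and every other level here is a single point on those structures. Two questions are open: how high is the saddle point at each level, and what energy separates the two sides at each level? For the numbers that follow, the level is B3LYP-D3(BJ)/def2-SVP in the gas phase and the energies are given in electronic energy, unless something else is named; a barrier is counted from the separated molecules.

The level of the optimisation has a barrier of 4.5 kcal/mol in electronic energy above the separated molecules at B3LYP-D3(BJ)/def2-SVP in the gas phase. What does the first single point give for this saddle point? The calculation arrives at a barrier of 8.7 kcal/mol in electronic energy above the separated molecules at B3LYP/def2-SVP//B3LYP-D3(BJ)/def2-SVP in the gas phase. The next functional in the series has a barrier of 8.4 kcal/mol in electronic energy above the separated molecules at PBE0-D3(BJ)/def2-SVP//B3LYP-D3(BJ)/def2-SVP in the gas phase. A third functional comes with a barrier of 15.4 kcal/mol in electronic energy above the separated molecules at ωB97X-D/def2-SVP//B3LYP-D3(BJ)/def2-SVP in the gas phase. Keeping that functional and changing the basis set yields a barrier of 16.1 kcal/mol in electronic energy above the separated molecules at ωB97X-D/def2-TZVP//B3LYP-D3(BJ)/def2-SVP in the gas phase. One further basis set yields a barrier of 13.9 kcal/mol in electronic energy above the separated molecules at ωB97X-D/6-311+G(d,p)//B3LYP-D3(BJ)/def2-SVP in the gas phase.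

Now the two sides of the step, the sulfur compound with the peracid on the left and the oxidised sulfur with the acid on the right. The level of the optimisation has a reaction energy in electronic energy between the separate, relaxed molecules of the two sides at B3LYP-D3(BJ)/def2-SVP in the gas phase that comes to -31.4 kcal/mol. The first single point has a reaction energy in electronic energy between the separate, relaxed molecules of the two sides at B3LYP/def2-SVP//B3LYP-D3(BJ)/def2-SVP in the gas phase that comes to -30.2 kcal/mol. The next functional has a reaction energy in electronic energy between the separate, relaxed molecules of the two sides at PBE0-D3(BJ)/def2-SVP//B3LYP-D3(BJ)/def2-SVP in the gas phase that comes to -32.1 kcal/mol. The third functional comes with a reaction energy in electronic energy between the separate, relaxed molecules of the two sides at ωB97X-D/def2-SVP//B3LYP-D3(BJ)/def2-SVP in the gas phase that comes to -31.4 kcal/mol. Its first change of basis set yields a reaction energy in electronic energy between the separate, relaxed molecules of the two sides at ωB97X-D/def2-TZVP//B3LYP-D3(BJ)/def2-SVP in the gas phase that comes to -45.0 kcal/mol. The second yields a reaction energy in electronic energy between the separate, relaxed molecules of the two sides at ωB97X-D/6-311+G(d,p)//B3LYP-D3(BJ)/def2-SVP in the gas phase that comes to -34.8 kcal/mol.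

How large is the shift of the barrier at each level, counted from the level of the optimisation? The levels stand in the same order as before. In electronic energy in the gas phase, the change from B3LYP-D3(BJ)/def2-SVP to B3LYP/def2-SVP//B3LYP-D3(BJ)/def2-SVP raises the barrier, counted from the separated molecules, by 4.2 kcal/mol. For the next functional, in electronic energy in the gas phase, the change from B3LYP-D3(BJ)/def2-SVP to PBE0-D3(BJ)/def2-SVP//B3LYP-D3(BJ)/def2-SVP raises the barrier, counted from the separated molecules, by 3.9 kcal/mol. For the third functional, in electronic energy in the gas phase, the change from B3LYP-D3(BJ)/def2-SVP to ωB97X-D/def2-SVP//B3LYP-D3(BJ)/def2-SVP raises the barrier, counted from the separated molecules, by 10.8 kcal/mol. With its basis set changed, in electronic energy in the gas phase, the change from B3LYP-D3(BJ)/def2-SVP to ωB97X-D/def2-TZVP//B3LYP-D3(BJ)/def2-SVP raises the barrier, counted from the separated molecules, by 11.6 kcal/mol. With the last basis set, in electronic energy in the gas phase, the change from B3LYP-D3(BJ)/def2-SVP to ωB97X-D/6-311+G(d,p)//B3LYP-D3(BJ)/def2-SVP raises the barrier, counted from the separated molecules, by 9.4 kcal/mol.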